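On seeing `CC(C)(C=O)CCO` and its two products, `C=C(C)C` and `O=CCO`, the forecaster thought of a fragmentation through a ring of four reacting atoms. The bonds that change can be read from the labelled reaction, `C[C:6](C)([CH:2]=O)[CH2:4][CH2:5]O>>C[C:6](C)=[CH2:4].O=[CH:2][CH2:5]O`. C6 is the quaternary carbon and bears two methyl groups, the formyl carbon C2 and the methylene carbon C4. C4 is joined to C5, the methylene carbon that bears the hydroxyl group. C6-C2 breaks, C5-C4 breaks, and C5-C2 forms. C6-C4 rises to a double bond. The formyl group therefore ends on C5, and the chain between C6 and C5 is cut.

How high would the barrier be? The forecaster reasoned that an exchange of two sigma bonds for one sigma bond and one pi bond within four centres is disfavoured by its orbitals. It expected the two methyl groups on C6 to help by stabilising the developing alkene and some positive character at C6. The forecaster thought that the carbonyl group on C2 could take up some negative character during the migration, and it thought that the hydroxyl group on C5 would be a spectator. In the forecaster's view these aids would fall short of the penalty of the four-centre geometry, so the barrier was expected to be very large.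

What would the saddle point look like? The forecaster argued that a reaction which trades two single bonds for one single bond and one pi bond should cost energy, and that this should push the transition state toward the product side. It therefore expected both breaking bonds to be considerably stretched. Weighing all this, the forecaster judged that the transition state would be central.

Now the geometry of the optimised structures. The two breaking bonds start as ordinary single bonds, with C6-C2 measuring 1.52 Å at the reactant end of the path and C5-C4 measuring 1.53 Å. The saddle point is characterised by a single imaginary frequency of 801i cm-1.

How long is the bond from the quaternary carbon to the formyl carbon there? The optimised saddle point has C6-C2 measuring 1.73 Å at the transition state. On this distance, the forecast of 2.20 Å for C6-C2 was 0.47 Å too long.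

And the bond between the two methylene carbons? Here the structure shows C5-C4 measuring 2.30 Å. The forecast of 2.15 Å for C5-C4 was 0.15 Å too short, which counts as a hit. The forming bond completes the ring, with C5-C2 measuring 1.96 Å.

How far have the bonds changed? A convention is needed for this: by bond order is meant the Wiberg bond order in the IAO basis, by charge the IAO charge, at B3LYP-D3(BJ)/def2-SVP. The breaking bonds carry a bond order of 0.60 for C6-C2 at the transition state and a bond order of 0.25 for C5-C4. The forming bond has a bond order of 0.48 for C5-C2, and the alkene bond in the making has a bond order of 1.18 for C6-C4. Bond by bond, C5-C4 has covered 75% of the way to its product bond order, while C6-C2 has covered 37% of the way to its product bond order. For the new bond, C5-C2 has covered 49% of the way to its product bond order. Over the whole ring, on average the three forming and breaking bonds stand at 54% of their change in bond order. As to where the saddle point stands between the two ends, the blind forecast that the transition state would be central holds: this is a central transition state.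

Which bonds move in the imaginary mode? In that vibration, C5-C2 makes up 50% of the stretching of the three forming and breaking bonds in the imaginary mode, and C6-C2 makes up 43% of the stretching of the three forming and breaking bonds in the imaginary mode. For the course of the path, along the path the bonds change in one stage.

What remains is the energy. For all energies, the level is ωB97M-V/def2-TZVP//B3LYP-D3(BJ)/def2-SVP in the gas phase and the energies are given in electronic energy, unless something else is named; a barrier is counted from the minimum at the reactant end of the path. The two minima are separated by a reaction energy of 19.1 kcal/mol in electronic energy between the minima at the two ends of the path at ωB97M-V/def2-TZVP//B3LYP-D3(BJ)/def2-SVP in the gas phase. The height of the saddle point was evaluated with three functionals: on the geometries optimised at B3LYP-D3(BJ)/def2-SVP, the saddle point's and those of the minima on both sides, the barrier in electronic energy above the minimum at the reactant end of the path in the gas phase comes to 85.8 kcal/mol at B3LYP-D3(BJ)/def2-SVP, 85.3 kcal/mol at M06-2X/def2-TZVP and 87.1 kcal/mol at ωB97M-V/def2-TZVP. Against the last of these values, the blind forecast of 75.0 kcal/mol for the barrier in electronic energy above the minimum at the reactant end of the path at ωB97M-V/def2-TZVP//B3LYP-D3(BJ)/def2-SVP in the gas phase was 12.1 kcal/mol too low.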